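`O=c1o[cH:5][cH:3][cH:4][c:7]1C(F)(F)F.C1CC1[C:2]#[CH:6]>>O=C1O[C@H:5]2[CH:3]=[CH:4][C@:7]1(C(F)(F)F)[CH:6]=[C:2]2C1CC1`

`O=c1o[cH:5][cH:3][cH:4][c:7]1C(F)(F)F.FC(F)(F)[C:2]#[CH:6]>>O=C1O[C@H:5]2[CH:3]=[CH:4][C@:7]1(C(F)(F)F)[CH:6]=[C:2]2C(F)(F)F`

The pair shown is made of two reactions of a single class: from left to right as drawn, a Diels-Alder reaction of a 2-pyrone with an alkyne each time.

The single change between the two structures is the group on C2 of the alkyne: a cyclopropyl group in the cyclopropyl member and a trifluoromethyl group in the trifluoromethyl member. On the left-hand side of each reaction stand two separate molecules, the same pyrone in both members and a terminal alkyne. The pyrone is a six-membered ring made of the ring oxygen, the carbonyl carbon, C5, C3, C4 and C7; C7, next to the carbonyl carbon, bears a trifluoromethyl group of its own in both members. In the alkyne, C6 carries hydrogen and is triply bonded to C2. On the right-hand side of each reaction stands one bicyclic molecule. Two bonds form, C7-C6 and C5-C2, and they close a new six-membered ring of carbon atoms: C7, C4, C3, C5, C2 and C6. No pair of atoms bonded on the left-hand side is parted on the right-hand side. C6-C2, a triple bond on the left-hand side, is a double bond on the right-hand side. C4-C3 rises to a double bond. C7-C4 and C3-C5 drop to single bonds. The changed group stands directly on C2, an atom whose bonds change: on the left-hand side at one end of the triple bond, on the right-hand side on a carbon double-bonded to C6 and singly bonded to C5.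

Either member's reaction energy is a difference between the separate, relaxed molecules of the two sides: right-hand side less left-hand side; lower means further towards the negative; at 1.0 kcal/mol or less apart, two reaction energies are too close to call; the structures of reactants and products were optimised once, in the gas phase, and both media use them; only the medium changes; the reaction energies stay electronic and at B3LYP-D3(BJ)/def2-SVP. For the reaction energy in the gas phase the calculation returns -37.8 kcal/mol for the cyclopropyl member and -43.9 kcal/mol for the trifluoromethyl member; the trifluoromethyl member's reaction energy is the lower of the two, by 6.1 kcal/mol. The reaction energies in a conductor-like polarizable continuum model of acetonitrile are -35.1 kcal/mol (the cyclopropyl member) and -41.4 kcal/mol (the trifluoromethyl member), so that the trifluoromethyl member lies 6.3 kcal/mol lower. Run the trifluoromethyl member's reaction forwards and the cyclopropyl member's backwards, on paper: the energy of that exchange is the trifluoromethyl member's reaction energy less the cyclopropyl member's. The step from the gas phase to the conductor-like model of acetonitrile changes the reaction energy of the cyclopropyl member by +2.7 kcal/mol and that of the trifluoromethyl member by +2.5 kcal/mol; the difference between the two changes by 0.2 kcal/mol, from -6.1 kcal/mol to -6.3 kcal/mol. Within the class (533 counted pairs from 315 reactions), the median shift of a reaction energy is 2.0 kcal/mol in size, the median change of a difference 0.5 kcal/mol; eight in ten differences change by 0.9 kcal/mol or less; of 414 pairs with a lower member in the gas phase, that member is still the lower in the conductor-like model of acetonitrile in 383, the other one in none, and the call is too close in 31; this pair is part of that count. For one more pair from the class, the difference in the gas phase serves as the estimate in the conductor-like model of acetonitrile, to within 0.9 kcal/mol eight times out of ten; the ranking is kept in 383 of 414 ranked pairs; the 0.5 kcal/mol of a difference compares with 2.0 kcal/mol for a reaction energy on its own: at least double; agreement between the two settings is counted; the accuracy of the continuum model is a separate matter. Carried over unchanged, this pair's difference would be off by 0.2 kcal/mol, within the 0.9 kcal/mol allowed; the trifluoromethyl member stays the lower member, in the gas phase and in the conductor-like model of acetonitrile.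

How often such an estimate holds was counted on some computed cases of the class; for further cases it may hold less often.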